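`NC(=O)[CH:4]=[CH2:9].N#Cc1cccc([C:3](=[O:6])[O:1][OH:5])c1>>NC(=O)[C@H:4]1[CH2:9][O:5]1.N#Cc1cccc([C:3]([OH:6])=[O:1])c1`

`FC(F)(F)C(F)(F)[CH:4]=[CH2:9].N#Cc1cccc([C:3](=[O:6])[O:1][OH:5])c1>>FC(F)(F)C(F)(F)[C@H:4]1[CH2:9][O:5]1.N#Cc1cccc([C:3]([OH:6])=[O:1])c1`

The pair shown is made of two reactions of a single class: from left to right as drawn, an epoxidation of an alkene by a peracid (the Prilezhaev reaction) each time.

One group is swapped between these two reactions: the carbamoyl member has a carbamoyl group on C4, and the pentafluoroethyl member has a pentafluoroethyl group on C4. As a chemist setting up either one, I start with two molecules on the left-hand side. The first is a terminal alkene, with its double bond between C4 and C9 and a methylene end at C9. The second is the peracid, a benzene ring bearing a cyano group and a peroxy acid group. In that group, C3 carries the carbonyl oxygen O6 and also O1, and O1 is joined to O5, which holds H5.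

The right-hand side also has two molecules: an epoxide, which is a three-membered ring with one oxygen, and a carboxylic acid. The epoxide ring is made of C4, C9 and O5. In the acid, O1 is now the carbonyl oxygen on C3, and O6 holds the former H5. The new bonds are C9-O5, C4-O5 and H5-O6. The bonds O5-H5 and O5-O1 are lost. C9-C4 drops to a single bond, C3-O6 drops to a single bond, and O1-C3 rises to a double bond.

The swapped group sits directly on C4, an atom whose bonds change. On the left, C4 is one end of the double bond; on the right, it is a carbon of the epoxide ring.

Structures are not part of the comparison: reactants and products are the gas-phase ones in both media; a reaction energy is, for both members, the difference between the separate, relaxed molecules of the two sides, left-hand side subtracted from right-hand side; the reaction energies compared are electronic ones, from the single level B3LYP-D3(BJ)/def2-SVP; two reaction energies within 1.0 kcal/mol of each other are too close to call; otherwise the more negative one is named as the lower.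

The reaction energies in the gas phase are -49.8 kcal/mol (the carbamoyl member) and -48.0 kcal/mol (the pentafluoroethyl member); the two differ by 1.8 kcal/mol, with the carbamoyl member the lower.

The carbamoyl member's reaction energy in a conductor-like polarizable continuum model of toluene amounts to -50.4 kcal/mol, the pentafluoroethyl member's to -49.4 kcal/mol, 1.0 kcal/mol from each other: no lower member is named.

The pentafluoroethyl member's reaction energy less the carbamoyl member's equals the energy of an exchange on paper, in which the pentafluoroethyl member's reaction runs forwards and the carbamoyl member's backwards.

The carbamoyl member's reaction energy shifts by -0.6 kcal/mol between the gas phase and the conductor-like model of toluene; the pentafluoroethyl member's shifts by -1.4 kcal/mol: the difference goes from +1.8 kcal/mol to +1.0 kcal/mol, a change of 0.8 kcal/mol.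

In this class, where 570 pairs of 412 reactions are counted, by size, reaction energies shift by 1.5 kcal/mol in the median and differences change by 0.2 kcal/mol; eight in ten differences change by no more than 0.5 kcal/mol; ranking is possible in the gas phase for 314 pairs: in the conductor-like model of toluene the ranking comes out the same in 302, opposite in none, too close to call in 12; this pair was itself counted.

On a further pair from this class, the difference in the conductor-like model of toluene can be put equal to the one in the gas phase, a rule that is off by 0.5 kcal/mol or less eight times out of ten; of the 314 ranked pairs the ranking survives in 302; for a single reaction energy the median shift is 1.5 kcal/mol, two times the difference's 0.2 kcal/mol or more; whether the continuum model is right in itself, these counts do not say.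

For this pair the rule is off by 0.8 kcal/mol, a miss outside the 0.5 kcal/mol that covers eight pairs in ten; the ranking that can be given in the gas phase, with the carbamoyl member lower, is too close to call in the conductor-like model of toluene.

How often such an estimate holds was counted on some computed cases of the class; for further cases it may hold less often.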